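The bonds to make and break, read off `COc1cccc([C:7](=[O:3])[SiH3:6])c1>>COc1cccc([C:7][O:3][SiH3:6])c1`: Si6-O3 has to be made and Si6-C7 has to be broken. The step drawn here, read from left to right, is a 1,2-shift of silicon from carbon to oxygen in an acylsilane.

The reactant comes first. It is a single neutral molecule, with no partner and no added reagent anywhere in the drawing. C7 is the carbonyl carbon: it carries a double bond to O3, a single bond to Si6 and a single bond to a benzene ring. Si6 carries three hydrogens besides C7. O3 is bonded to C7 and to nothing else. The ring has six carbons. One of them bears C7, and a methoxy group stands on another, with a single ring carbon in between, so the two substituents are meta to each other. The remaining four ring carbons each carry a hydrogen. The ring and the methoxy group are drawn the same on both sides of the arrow, and neither holds a labelled atom.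

Three bonds change, all among C7, O3 and Si6. Si6-C7 breaks. Si6-O3 is the new bond. C7-O3 drops to a single bond. In the product, O3 bears two single bonds, to C7 and to Si6, and Si6 bears O3 and its three hydrogens. C7 has two bonds, to the ring and to O3: a carbene carbon as drawn.

Both barriers are electronic energies in the gas phase, counted from the reactant at its lowest located minimum, on geometries from B3LYP-D3(BJ)/def2-SVP. The barrier of this step: 36.3 kcal/mol at B3LYP-D3(BJ)/def2-SVP; 32.6 kcal/mol at B3LYP-D3(BJ)/def2-TZVP; the move, -3.7 kcal/mol. Its class, 77 steps computed alike, has a median of -3.6 kcal/mol for that change, with eight of ten from -4.1 kcal/mol to -3.2 kcal/mol: this step lies inside that span. For a next step of this class computed alike: add the class's median to the barrier at B3LYP-D3(BJ)/def2-SVP and allow for 0.5 kcal/mol: in eight of ten or more of these steps the sum lay that near the barrier at B3LYP-D3(BJ)/def2-TZVP. For this step the sum is 32.7 kcal/mol and the barrier at B3LYP-D3(BJ)/def2-TZVP 32.6 kcal/mol: 0.1 kcal/mol apart, within the allowance; without the median added the miss is 3.7 kcal/mol; this step is one of the 77 steps counted.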